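Drawn with the reacting atoms labelled, the 2-furyl member is `C[N@+:1](c1ccco1)([CH2:9][C:6]#[CH:3])[O-:5]>>C[N:1](c1ccco1)[O:5][CH:3]=[C:6]=[CH2:9]` and the phenyl member is `C[N@@+:1](c1ccccc1)([CH2:9][C:6]#[CH:3])[O-:5]>>C[N:1](c1ccccc1)[O:5][CH:3]=[C:6]=[CH2:9]`. Taken from left to right as drawn, each of the two reactions is a [2,3] shift of propargylamine N-oxides to O-allenyl hydroxylamines.

The single change between the two structures is the ring on N1: the 2-furyl member carries a 2-furyl group there, and the phenyl member carries a phenyl group. On the left-hand side of each reaction, N1 has four bonds and a formal positive charge, and O5, bonded to N1, has a formal negative charge. One of the bonds from N1 goes to C9, the start of a three-carbon chain in which C6 and the end carbon C3 are joined by a triple bond. On the right-hand side, N1 has three bonds, neither N1 nor O5 bears a formal charge, and C3, C6 and C9 make up an allenyl group on O5. The bond changes are the same in both members. The right-hand side has the new bond C3-O5, and C9-N1 is gone. C6-C9 rises to a double bond, and C3-C6, triple on the left-hand side, is double on the right-hand side. The ring is bonded directly to N1 on both sides, so it sits on an atom whose bonds change, and O5 stands next to that atom.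

The four reaction energies are electronic energies, computed for the gas phase; one definition serves both members: right-hand side less left-hand side, taken between the reactant and the product, each at its lowest located minimum; the four numbers rest on the structures optimised at B3LYP-D3(BJ)/def2-SVP; reaction energies are ranked with their signs, the more negative being the lower, and not ranked at 1.0 kcal/mol or less apart. Taken at B3LYP/def2-SVP, the reaction energy is -30.0 kcal/mol in the 2-furyl member's case and -28.6 kcal/mol in the phenyl member's; the 2-furyl member's reaction energy is the lower of the two, by 1.4 kcal/mol. The 2-furyl member's reaction energy at B3LYP-D3(BJ)/def2-SVP amounts to -27.4 kcal/mol, the phenyl member's to -25.5 kcal/mol; the difference comes to 1.9 kcal/mol, and the lower value belongs to the 2-furyl member. On paper, the phenyl member's reaction forwards and the 2-furyl member's backwards add up to an exchange, whose energy is the phenyl member's reaction energy less the 2-furyl member's. From B3LYP/def2-SVP to B3LYP-D3(BJ)/def2-SVP, +2.6 kcal/mol is the shift of the 2-furyl member's reaction energy and +3.1 kcal/mol that of the phenyl member's; the difference between the two changes by 0.5 kcal/mol, from +1.4 kcal/mol to +1.9 kcal/mol. In this class, where 46 pairs of 36 reactions are counted, a pair's difference changes by a median of 0.3 kcal/mol, against 2.6 kcal/mol for a reaction energy alone, both as sizes; in eight pairs out of ten the change is 0.5 kcal/mol or less; 27 pairs can be ranked at B3LYP/def2-SVP, and at B3LYP-D3(BJ)/def2-SVP the ranking is unchanged in 25, reversed in none and lost, as too close, in 2; this pair is one of the pairs counted for the class. In the case of one more pair from this class, take the difference as it stands at B3LYP/def2-SVP and use that value at B3LYP-D3(BJ)/def2-SVP: eight pairs out of ten stay within 0.5 kcal/mol; the ranking is kept in 25 of 27 ranked pairs; a difference changes by 0.3 kcal/mol in the median, a reaction energy on its own shifts by 2.6 kcal/mol: at least twice as much; the accuracy of either level is not what these counts test. In this pair the difference changes by 0.5 kcal/mol, within the rule's 0.5 kcal/mol; the 2-furyl member stays the lower member, at B3LYP/def2-SVP and at B3LYP-D3(BJ)/def2-SVP.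

How often such an estimate holds was counted on some computed cases of the class; for further cases it may hold less often.

B3LYP-D3(BJ)/def2-SVP puts the reaction energies too low: on the same geometries ωB97M-V/def2-TZVP gives -20.2 kcal/mol for the 2-furyl member and -18.3 kcal/mol for the phenyl member.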